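What would your first thought be, with only the structures in front of you? Here they are: `C1CC1[NH2+:5][BH3-:7].C[C:3](CF)=[O:1]>>C1CC1[NH:5][BH2:7].C[C@@H:3](CF)[OH:1]`. The step drawn here, read from left to right, is a transfer of two hydrogens from an amine borane to a carbonyl group. Partner A is `[BH3-:7][NH2+:5]C1CC1`, which bears N5, B7, H7 and H5, and partner B is `C[C:3](=[O:1])CF`, which bears O1 and C3. Read the left side with care. N5 carries B7, H5 and a cyclopropyl ring, B7 carries H7, and C3 carries a methyl group, a fluoromethyl group and a double bond to O1. On the right, the former H7 sits on C3, the former H5 sits on O1, and B7 is still joined to N5.

The forecaster thought that H7 would pass as a hydride from B7 to C3, and that H5 would pass as a proton from N5 to O1. The forecaster reasoned that the strong new bonds of the products would make the step clearly exothermic, which should push the transition state toward the reactant side. The forecaster pictured B7-H7 as stretched and H7-C3 as still long, with a guessed length for each. The forecaster concluded that the transition state would be early, given the exothermicity and the limited reorganisation of bonds. The fluoromethyl group on C3 was thought to activate the carbonyl toward the hydride. From that activated carbonyl and a cyclic, well-organised arrangement, the forecaster inferred a figure for the barrier above the separated molecules.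

Now the calculation. What does the saddle point look like? The optimised structure carries a single imaginary frequency of 665i cm-1, and along the path the bonds change in one stage. Start at boron, where the path opens with B7-H7 at 1.23 Å at the reactant end of the path. The saddle structure then has B7-H7 at 1.36 Å at the transition state. The forecast of 1.38 Å for B7-H7 proved 0.02 Å too long, which counts as a hit.

Next, where is H7 going? The end of its journey brings H7-C3 at 1.11 Å at the product end of the path. Step back along the path and you meet H7-C3 at 1.38 Å at the transition state. The forecast of 1.50 Å for H7-C3 proved 0.12 Å too long.

And the other hydrogen? Its path opens with H5-N5 at 1.03 Å at the reactant end of the path. The saddle structure holds H5-N5 at 1.14 Å at the transition state beside H5-O1 at 1.38 Å, and the alcohol ends up with H5-O1 at 0.97 Å at the product end of the path.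

How far has each bond come? For that you need a second measure, and charges are IAO charges and bond orders are Wiberg bond orders in the IAO basis, at B3LYP-D3(BJ)/def2-SVP. Around H7 you find B7-H7 with a bond order of 0.51 at the transition state and H7-C3 with a bond order of 0.41. Around H5 you find H5-N5 with a bond order of 0.61 and H5-O1 with a bond order of 0.28. Two neighbouring bonds belong in the same view, C3-O1 with a bond order of 1.34 and B7-N5 with a bond order of 0.90. Now the progress of each bond: B7-H7 has covered 48% of the way to its product bond order, and H7-C3 has covered 44% of the way to its product bond order. On the other hydrogen, H5-O1 has covered 29% of the way to its product bond order, and H5-N5 has covered 28% of the way to its product bond order. Over the whole set, the four forming and breaking bonds have made 37% of their change in bond order on average, with a synchronicity of 0.84 at the transition state. The blind forecast that the transition state would be early holds: the saddle point is early.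

Which way does charge travel? Partner A has given up 0.27 e of charge at the transition state, and partner B has taken up 0.27 e of charge at the transition state. The frontier orbitals sit this way: the gap from the HOMO of partner A to the LUMO of partner B at B3LYP-D3(BJ)/def2-SVP, 6.4 eV, is smaller than the gap from the HOMO of partner B to the LUMO of partner A at B3LYP-D3(BJ)/def2-SVP, 7.8 eV.

Now you can turn to energies. Energies are given in electronic energy at ωB97M-V/def2-TZVP//B3LYP-D3(BJ)/def2-SVP in the gas phase and a barrier is counted from the separated molecules, unless something else is named. What does it cost to bend the partners into shape? The electronic distortion energy of partner B at B3LYP-D3(BJ)/def2-SVP in the gas phase, 16.5 kcal/mol, is smaller than that of partner A, 19.3 kcal/mol. Set against this comes an electronic interaction energy of -37.8 kcal/mol between the two distorted partners at the transition state at B3LYP-D3(BJ)/def2-SVP in the gas phase. Over the whole step, the calculation has a reaction energy of -22.2 kcal/mol in electronic energy between the separate, relaxed molecules of the two sides at ωB97M-V/def2-TZVP//B3LYP-D3(BJ)/def2-SVP in the gas phase.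

So how high is the climb? One functional yields a barrier that comes to 2.3 kcal/mol in electronic energy above the separated molecules at B3LYP-D3(BJ)/def2-TZVP//B3LYP-D3(BJ)/def2-SVP in the gas phase. The other yields a barrier that comes to 4.7 kcal/mol in electronic energy above the separated molecules at ωB97M-V/def2-TZVP//B3LYP-D3(BJ)/def2-SVP in the gas phase. The blind forecast of 22.0 kcal/mol for the barrier in electronic energy above the separated molecules at ωB97M-V/def2-TZVP//B3LYP-D3(BJ)/def2-SVP in the gas phase proved 17.3 kcal/mol too high.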